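`c1ccc([N-:2][N+:7]#[CH:4])cc1.c1ccc([N:3]=[C:1]=[S:8])cc1`

Study notes, for later me. Two bonds have to be made: C4-S8 and N2-C1. No drawn bond has to be cut outright. On the other hand, S8-C1 drops to a single bond, and C4-N7, drawn triple on the left, ends up as a ring bond on the right. The whole step as drawn: `c1ccc([N-:2][N+:7]#[CH:4])cc1.c1ccc([N:3]=[C:1]=[S:8])cc1>>c1ccc(-[n:2]2[n:7][cH:4][s:8]/[c:1]2=[N:3]\c2ccccc2)cc1`. As drawn, from left to right, this step is a 1,3-dipolar cycloaddition of a nitrile imine to an isothiocyanate.

Now the atoms. In the first partner, N2 carries a phenyl ring and the formal negative charge. N7 carries the formal positive charge and stands between N2 and C4. C4 bears the one hydrogen of the reacting part. In the second partner, N3 carries the other phenyl ring, and C1 stands between N3 and S8, with a double bond drawn to each. So the two ends of the first partner, C4 and N2, have to bond to the two ends of the S8-C1 unit of the second partner: C4 to S8, N2 to C1. The atom N3 stays outside the new ring and keeps a double bond to C1 as drawn. The drawn product holds a five-membered ring of two nitrogens, two carbons and a sulfur.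

Conventions, once. What follows is electronic energy at B3LYP-D3(BJ)/def2-SVP in the gas phase wherever nothing else is named, with each barrier counted from the complex of the two partners. The bond orders are of Wiberg's kind, in the IAO basis.

With eyes on C4-S8 and N2-C1, in the calculation the point at 25% of the stretch of the path in which the bonds change has an electronic energy at B3LYP-D3(BJ)/def2-SVP in the gas phase of 15.0 kcal/mol above the complex of the two partners, with 2.58 Å for C4-S8 (bond order 0.20), 2.39 Å for N2-C1 (0.16). Where does the transition state lie? The transition state comes at 32% of the stretch of the path in which the bonds change. How far have the two forming bonds come there? The two forming bonds have made 22% of their change in bond order at the transition state, on average: by that measure (under 40% early, over 60% late) it is early; where it lies on the way, in per cent of the stretch, is another measure. The path has a single stage. How high does the transition state stand? The climb comes out as a 15.5 kcal/mol barrier above the complex of the two partners, in electronic energy at B3LYP-D3(BJ)/def2-SVP in the gas phase, with a 17.3 kcal/mol barrier above the complex of the two partners, in electronic energy at ωB97M-V/def2-TZVP//B3LYP-D3(BJ)/def2-SVP in the gas phase beside it.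

Beyond the saddle point, C4-S8 and N2-C1 are the bonds to read again, and the calculation has it that the point at 73% of the stretch of the path in which the bonds change has an electronic energy at B3LYP-D3(BJ)/def2-SVP in the gas phase of 9.3 kcal/mol below the complex of the two partners, with 2.00 Å for C4-S8 (bond order 0.89), 1.81 Å for N2-C1 (0.68). Still, the point at 73% of that stretch is not the path's end: its energy stands 36.5 kcal/mol above the minimum at the product end of the path. The whole path spans a reaction energy of -45.8 kcal/mol between the minima at the two ends of the path, in electronic energy at B3LYP-D3(BJ)/def2-SVP in the gas phase.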